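`C[Si-:7](C)[S@H+:1]CCC(F)(F)F`

Si7-H1 has to form and S1-H1 has to break in `C[Si-:7](C)[S@H+:1]CCC(F)(F)F>>C[SiH:7](C)[S:1]CCC(F)(F)F`. The step drawn here, read from left to right, is a shift of a hydrogen from sulfur to silicon in the Lewis adduct of a silylene with a single thiol molecule, the second half of the insertion into the S-H bond, computed in the gas phase.

Read the left side atom by atom. Si7 has three neighbours, two methyl groups and S1, and it carries a formal negative charge. S1 carries a formal positive charge and has three neighbours of its own: Si7, H1 and a chain of two methylene groups that ends in a trifluoromethyl group. On the right side neither atom carries a formal charge. Si7 now has four neighbours, with the former H1 among them, and S1 has two, Si7 and the chain. H1 is the one atom that changes its partner. The methyl groups and the chain are drawn alike on both sides, and so is the single line between Si7 and S1.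

The hydrogen H1 has to pass from S1 to Si7, two atoms that stay bonded to each other in the drawing, so the distances to watch are those from H1 to each of them. Two conventions hold for all that comes. Here the level is B3LYP-D3(BJ)/def2-SVP in the gas phase, energies are told in electronic energy and a barrier is measured from the minimum at the reactant end of the path, save where something else is named. The bond orders are of Wiberg's kind, in the IAO basis and the charges are IAO charges. Along the path the bonds change in one stage.

Where does H1 stand between S1 and Si7 on the climb? The point at 26% of the stretch of the path in which the bonds change has an electronic energy at B3LYP-D3(BJ)/def2-SVP in the gas phase of 6.5 kcal/mol above the minimum at the reactant end of the path, with 2.08 Å for Si7-H1 (bond order 0.16), 1.40 Å for S1-H1 (0.81).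

Where does the transition state lie? The transition state is reached at 60% of the stretch of the path in which the bonds change.

How high does that saddle point stand? The calculation gives a barrier that comes to 7.8 kcal/mol above the minimum at the reactant end of the path, in electronic energy at B3LYP-D3(BJ)/def2-SVP in the gas phase. Beside it stands a barrier that comes to 11.6 kcal/mol above the minimum at the reactant end of the path, in electronic energy at ωB97M-V/def2-TZVP//B3LYP-D3(BJ)/def2-SVP in the gas phase.

How far have the two bonds come in bond order at that saddle point? At the transition state the two forming and breaking bonds stand, on average, at 54% of their change in bond order; under 40% counts as early and over 60% as late, so it is central; the per cent of the stretch measures something else, the place on the way.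

What do Si7-H1 and S1-H1 look like on the other side of the transition state? The point at 78% of the stretch of the path in which the bonds change has an electronic energy at B3LYP-D3(BJ)/def2-SVP in the gas phase of 5.7 kcal/mol above the minimum at the reactant end of the path, with 1.57 Å for Si7-H1 (bond order 0.71), 1.82 Å for S1-H1 (0.24).

At 78% of that stretch the path is not yet at its end: the energy there lies 60.2 kcal/mol above the minimum at the product end of the path. The step as a whole has a -54.5 kcal/mol reaction energy between the minima at the two ends of the path, in electronic energy at B3LYP-D3(BJ)/def2-SVP in the gas phase.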